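The bonds that have to be made and broken carry their atom labels in the reaction as drawn: `CC(=O)[C:4]#[N+:5][O-:2].C[C:7](c1ncco1)=[S:3]>>CC(=O)[C:4]1=[N:5][O:2][C@:7](C)(c2ncco2)[S:3]1`. The step drawn here, read from left to right, is a 1,3-dipolar cycloaddition of a nitrile oxide to a thiocarbonyl group. On the left stand two molecules. The first is acetyl nitrile oxide, `CC(=O)[C:4]#[N+:5][O-:2]`: C4 is triple-bonded to N5, which bears a formal positive charge, and N5 is singly bonded to O2, which bears a formal negative charge; the other substituent on C4 is an acetyl group. The second is a thioketone, `C[C:7](c1ncco1)=[S:3]`: C7 is double-bonded to S3 and carries a methyl group and an oxazole ring, attached through the ring carbon that lies between the ring's nitrogen and oxygen. On the right stands one molecule, `CC(=O)[C:4]1=[N:5][O:2][C@:7](C)(c2ncco2)[S:3]1`, with a five-membered ring of C4, N5, O2, C7 and S3. Two bonds form: C4-S3 and O2-C7. No connection between two atoms is gone on the product side. S3-C7 drops to a single bond and C4-N5 drops to a double bond, and N5 and O2 carry no formal charge in the product. C7 now bears four different substituents, O2, S3, the methyl group and the oxazole ring, and is drawn as a stereocentre of one configuration. Reaction energies are differences between the separate, relaxed molecules of the two sides; electronic energies in the gas phase are used throughout; one set of geometries, optimised at B3LYP-D3(BJ)/def2-SVP, serves both levels. This step's reaction energy is -38.1 kcal/mol at B3LYP-D3(BJ)/def2-SVP and -35.4 kcal/mol at B3LYP-D3(BJ)/def2-TZVP, a shift of +2.7 kcal/mol. Within the class, over 71 counted steps, the shift has a median of +2.3 kcal/mol, eight of ten from +1.0 kcal/mol to +3.2 kcal/mol; this step is among those counted and lies inside that span. For a further step of this class, add 2.3 kcal/mol to the value at B3LYP-D3(BJ)/def2-SVP, and the result estimates that step's reaction energy at B3LYP-D3(BJ)/def2-TZVP, allowing 1.3 kcal/mol, that span's farthest reach from its median; the margin is on the shift between the two levels alone, not on how accurate either level is. Applied to this step, the rule turns -38.1 kcal/mol into -35.8 kcal/mol (plus 2.3 kcal/mol); at B3LYP-D3(BJ)/def2-TZVP the calculation gives -35.4 kcal/mol, 0.4 kcal/mol away, inside the margin. This step's reaction energy is better taken from ωB97M-V/def2-TZVP, which on the same geometries gives -47.5 kcal/mol.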